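In `[N-:4]=[N+:9]=[O:6].C[C:3]#[C:8]C1CCCC1>>C[c:3]1[n:4][n:9][o:6][c:8]1C1CCCC1`, the alkyne carbon C3 carries a methyl group and its triple-bond partner C8 carries a cyclopentyl group. The other molecule is a chain of three atoms: N4 at one end with a negative formal charge, N9 in the middle with a positive formal charge, and O6 at the other end. N9 is double-bonded to both of its neighbours, and neither end of the chain bears a further atom. Two bonds form. N4-C3 forms at the carbon with the methyl group, and O6-C8 forms at the carbon with the cyclopentyl group. The product contains a five-membered ring of C3, N4, N9, O6 and C8, with both substituents of the alkyne still in place.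

As drawn, from left to right, this step is a 1,3-dipolar cycloaddition of nitrous oxide to an alkyne.

The saddle point, where the reacting atoms form a ring of five atoms, and the minima on both sides were optimised at B3LYP-D3(BJ)/def2-SVP. Every other level here is a single point on those geometries. How high is the barrier at the level of the geometry, what energy separates the two sides, and how far do these numbers differ from level to level?

The level is B3LYP-D3(BJ)/def2-SVP in the gas phase, the energies are given in electronic energy and a barrier is counted from the separated molecules, unless something else is named. For this step the calculation gives a barrier of 22.7 kcal/mol above the separated molecules, in electronic energy at B3LYP-D3(BJ)/def2-SVP in the gas phase. Between the two sides lies a reaction energy of -45.5 kcal/mol between the separate, relaxed molecules of the two sides, in electronic energy at B3LYP-D3(BJ)/def2-SVP in the gas phase.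

What happens when the method stays and the basis set changes? The first single point yields a barrier of 25.8 kcal/mol above the separated molecules, in electronic energy at B3LYP-D3(BJ)/def2-TZVP//B3LYP-D3(BJ)/def2-SVP in the gas phase. The two sides are then separated by a reaction energy of -39.8 kcal/mol between the separate, relaxed molecules of the two sides, in electronic energy at B3LYP-D3(BJ)/def2-TZVP//B3LYP-D3(BJ)/def2-SVP in the gas phase. From B3LYP-D3(BJ)/def2-SVP to B3LYP-D3(BJ)/def2-TZVP//B3LYP-D3(BJ)/def2-SVP the barrier, counted from the separated molecules, rises by 3.1 kcal/mol; both barriers are in electronic energy in the gas phase.

What does a second method on this basis set give? The saddle point now stands at a barrier of 25.9 kcal/mol above the separated molecules, in electronic energy at PBE0-D3(BJ)/def2-TZVP//B3LYP-D3(BJ)/def2-SVP in the gas phase. The two sides show a reaction energy of -47.5 kcal/mol between the separate, relaxed molecules of the two sides, in electronic energy at PBE0-D3(BJ)/def2-TZVP//B3LYP-D3(BJ)/def2-SVP in the gas phase. From B3LYP-D3(BJ)/def2-SVP to PBE0-D3(BJ)/def2-TZVP//B3LYP-D3(BJ)/def2-SVP the barrier, counted from the separated molecules, rises by 3.2 kcal/mol; both barriers are in electronic energy in the gas phase.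

And a third method? This single point brings a barrier of 31.8 kcal/mol above the separated molecules, in electronic energy at M06-2X/def2-TZVP//B3LYP-D3(BJ)/def2-SVP in the gas phase, and for the two sides a reaction energy of -42.4 kcal/mol between the separate, relaxed molecules of the two sides, in electronic energy at M06-2X/def2-TZVP//B3LYP-D3(BJ)/def2-SVP in the gas phase. From B3LYP-D3(BJ)/def2-SVP to M06-2X/def2-TZVP//B3LYP-D3(BJ)/def2-SVP the barrier, counted from the separated molecules, rises by 9.1 kcal/mol; both barriers are in electronic energy in the gas phase.

The last single point, with a fourth method, supplies a barrier of 31.1 kcal/mol above the separated molecules, in electronic energy at ωB97X-D/def2-TZVP//B3LYP-D3(BJ)/def2-SVP in the gas phase. Its counterpart for the two sides is a reaction energy of -43.5 kcal/mol between the separate, relaxed molecules of the two sides, in electronic energy at ωB97X-D/def2-TZVP//B3LYP-D3(BJ)/def2-SVP in the gas phase. From B3LYP-D3(BJ)/def2-SVP to ωB97X-D/def2-TZVP//B3LYP-D3(BJ)/def2-SVP the barrier, counted from the separated molecules, rises by 8.4 kcal/mol; both barriers are in electronic energy in the gas phase.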